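The question is which bonds have to be made and broken in the step `CC[C:4]#[N+:5][O-:9].O=C1C=C(F)C(=O)[CH:1]=[CH:8]1>>CC[C:4]1=[N:5][O:9][C@@H:8]2C(=O)C=C(F)C(=O)[C@H:1]12`, and what barrier it carries. As drawn, from left to right, this step is a 1,3-dipolar cycloaddition of a nitrile oxide to an alkene.

Two new bonds form, C4-C1 and O9-C8. C4-N5, a triple bond as drawn, drops to a double bond, and C1-C8, a double bond as drawn, drops to a single bond.

The nitrile oxide `CC[C:4]#[N+:5][O-:9]` is a chain of C4, N5 and O9, with a formal plus charge on N5 and a formal minus charge on O9. C4 carries an ethyl group. The alkene partner `O=C1[CH:8]=[CH:1]C(=O)C(F)=C1` is a benzoquinone: a six-membered ring with two carbonyl groups opposite each other and two ring double bonds. One of these double bonds is C1-C8. Each of its carbons bears one hydrogen and is joined to a carbonyl carbon. The other ring double bond has a fluorine on one of its carbons, and that fluorinated carbon is joined to the carbonyl carbon next to C1. This second double bond carries no label and is drawn unchanged in the product. The carbonyl carbon next to C8 has a ring carbon bearing hydrogen as its other neighbour.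

At the saddle point the reacting atoms C1, C4, N5, O9 and C8 form a ring of five atoms. The product `CC[C:4]1=[N:5][O:9][C@@H:8]2C(=O)C=C(F)C(=O)[C@H:1]12` has a new five-membered ring of C4, N5, O9, C8 and C1, fused to the six-membered ring at C1-C8. Its ethyl group stays on C4, the formal charges on N5 and O9 are gone, and C1 and C8 are now drawn as stereocentres, each bearing its hydrogen.

Both barriers are electronic energies in the gas phase, counted from the complex of the two partners, on geometries from B3LYP-D3(BJ)/def2-SVP. From the separated molecules this step's barrier at B3LYP-D3(BJ)/def2-SVP reads 1.7 kcal/mol; they first bind to a complex 12.2 kcal/mol below them, and from that complex the barriers here are counted. Keep basis-set superposition in mind: with a double-zeta basis, partners that sit close use each other's basis functions, so the complex and the saddle point both come out a few kcal/mol too low relative to the separated molecules. This step's barrier is 13.9 kcal/mol at B3LYP-D3(BJ)/def2-SVP and 15.5 kcal/mol at ωB97M-V/def2-TZVP: it moves by +1.6 kcal/mol. For that change the class's median is +2.7 kcal/mol over 1,474 steps computed alike; eight of ten lie between +1.7 kcal/mol and +3.5 kcal/mol; this step lies under the lower end of that span. Add the class's median to a barrier at B3LYP-D3(BJ)/def2-SVP: in eight of ten or more of these steps the sum lay within 1.0 kcal/mol of the barrier at ωB97M-V/def2-TZVP; on a next step of the class allow for as much. For this step the sum is 16.6 kcal/mol and the barrier at ωB97M-V/def2-TZVP 15.5 kcal/mol: 1.1 kcal/mol apart, outside the allowance; with nothing added the two barriers lie 1.6 kcal/mol apart; this step is itself among the 1,474 steps counted.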